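`COC(=O)[C:5](C)=[N+:4]=[N-:2].c1cncc(C[C:6]#[CH:3])c1`

In the diazo ester `COC(=O)[C:5](C)=[N+:4]=[N-:2]`, the carbon C5 carries an ester group and a methyl group, and N2 is the terminal nitrogen. The alkyne partner is terminal: C3 bears a hydrogen, and C6 bears a methylene group. With labels, the 3-pyridyl member is drawn as `COC(=O)[C:5](C)=[N+:4]=[N-:2].c1cncc(C[C:6]#[CH:3])c1>>COC(=O)[C@@:5]1(C)[N:4]=[N:2][C:6](Cc2cccnc2)=[CH:3]1`, and the 1,3-dioxolan-2-yl member as `COC(=O)[C:5](C)=[N+:4]=[N-:2].C1COC(C[C:6]#[CH:3])O1>>COC(=O)[C@@:5]1(C)[N:4]=[N:2][C:6](CC2OCCO2)=[CH:3]1`. Two bonds form, C5-C3 and N2-C6, and the product carries a ring of five atoms. C5-N4 drops to a single bond, and C3-C6 is drawn triple in the alkyne and double in the product. The two members differ only in the ring on the methylene group. The methylene group stands next to C6, and the varied ring lies one atom beyond it.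

From the structures alone, the forecaster reasoned that the methylene group would interrupt any conjugation between either ring and the alkyne. It reasoned that only a weak inductive pull and some through-space contact with the dipole would remain. The two oxygens of the 1,3-dioxolan-2-yl ring should pull a little harder by induction, and that pull should help the diazo ester slightly. The flat 3-pyridyl ring might lean toward the diazo ester fragment, and it should gain a dispersion contact that the saturated ring could not match. The forecaster judged that these two small effects would pull in opposite directions. It expected the two barriers to come out about the same, with any small gap favouring the 3-pyridyl member.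

What follows is electronic energy at ωB97M-V/def2-TZVP on geometries from B3LYP-D3(BJ)/def2-SVP in the gas phase, with each barrier counted from the separated molecules, wherever nothing else is named. The blind forecast that the two barriers would come out about the same does not hold: the barrier in electronic energy above the separated molecules at ωB97M-V/def2-TZVP//B3LYP-D3(BJ)/def2-SVP in the gas phase for the 3-pyridyl member, 15.8 kcal/mol, is lower than that for the 1,3-dioxolan-2-yl member, 18.5 kcal/mol. As to the size of the gap, the blind forecast of 0.4 kcal/mol for the gap between the two barriers in electronic energy above the separated molecules at ωB97M-V/def2-TZVP//B3LYP-D3(BJ)/def2-SVP in the gas phase came out 2.3 kcal/mol too small. In the calculation, the barrier in electronic energy above the separated molecules at ωB97M-V/def2-TZVP//B3LYP-D3(BJ)/def2-SVP in the gas phase of the 3-pyridyl member lies 2.7 kcal/mol below that of the 1,3-dioxolan-2-yl member.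

C6 is the reacting atom next to the methylene group. The bond to ask about here is N2-C6, and then C5-C3. Charges are IAO charges and bond orders are Wiberg bond orders in the IAO basis, at B3LYP-D3(BJ)/def2-SVP. For these two bonds and the atoms at their ends, the two members are about the same in the share of its change in bond order that C5-C3 has made, the share of its change in bond order that N2-C6 has made, the charge on C5, the charge on N2, the charge on C3 and the charge on C6, all at the transition state. The transition state is early in both members. Where the step ends, with the ring closed, the reaction energy in electronic energy between the separate, relaxed molecules of the two sides at ωB97M-V/def2-TZVP//B3LYP-D3(BJ)/def2-SVP in the gas phase for the 1,3-dioxolan-2-yl member, -50.5 kcal/mol, and that for the 3-pyridyl member, -50.6 kcal/mol, are about the same. For comparison, the barrier in electronic energy above the separated molecules at B3LYP-D3(BJ)/def2-SVP in the gas phase for the 1,3-dioxolan-2-yl member, 13.7 kcal/mol, is higher than that for the 3-pyridyl member, 10.9 kcal/mol.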